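Propyl member: `C[N+:1](=[CH2:3])[N-:8]C(=O)C(F)(F)F.CCC[CH:7]=[CH2:5]>>CCC[C@H:7]1[N:8](C(=O)C(F)(F)F)[N:1](C)[CH2:3][CH2:5]1`

Cyclopropyl member: `C[N+:1](=[CH2:3])[N-:8]C(=O)C(F)(F)F.C1CC1[CH:7]=[CH2:5]>>C[N:1]1[CH2:3][CH2:5][C@H:7](C2CC2)[N:8]1C(=O)C(F)(F)F`

The pair shown is made of two reactions of a single class: each time, from left to right as drawn, a 1,3-dipolar cycloaddition of an azomethine imine to an alkene.

Common to both: the same azomethine imine on the left, with C3 as a methylene end double-bonded to N1, and N1 bonded to N8. N1 carries a methyl group and the formal plus charge; N8 carries the trifluoroacetyl group and the formal minus charge. Also common: the other left-hand molecule is an alkene with one substituent, C5 being its methylene end and C7 its other carbon. Each right-hand side is one molecule holding a five-membered ring. Its ring atoms, in order, are C7, N8, N1, C3 and C5. The right-hand side has two bonds that the left-hand side lacks: C3-C5 forms and N8-C7 forms. C3-N1 drops to a single bond, C5-C7 drops to a single bond, and the formal charges on N1 and N8 are gone. The one group that is changed is the substituent on C7, an atom whose bonds change. In the propyl member it is an open chain of three carbons. In the cyclopropyl member it is a three-membered ring joined through one of its carbons. On the left-hand side of each reaction this group sits on an alkene carbon; on the right-hand side it sits on a ring carbon bonded to N8 and C5.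

The same structures, optimised at B3LYP-D3(BJ)/def2-SVP, are used for both kinds of energy, and the harmonic frequencies come from that level; a difference of 1.0 kcal/mol or less is too close to call; above that, the lower reaction energy is the more negative or less positive one; for both members the reaction energy is taken between the separate, relaxed molecules of the two sides, right-hand side less left-hand side; the level B3LYP-D3(BJ)/def2-SVP and the gas phase are common to the four reaction energies; in the free energies the temperature is 298.15 K and each molecule is an ideal gas at 1 atm; where two molecules become one, the free motion of two is traded for vibration in one, and the entropy so lost puts the reaction energy in free energy above the electronic one.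

In electronic energy, -47.7 kcal/mol is computed as the reaction energy of the propyl member, -44.9 kcal/mol as that of the cyclopropyl member, so that the propyl member lies 2.8 kcal/mol lower.

For the reaction energy in free energy the calculation returns -28.1 kcal/mol for the propyl member and -25.4 kcal/mol for the cyclopropyl member: the propyl member is lower in reaction energy by 2.7 kcal/mol.

On paper, the cyclopropyl member's reaction forwards and the propyl member's backwards add up to an exchange, whose energy is the cyclopropyl member's reaction energy less the propyl member's.

The step from electronic energy to free energy changes the reaction energy of the propyl member by +19.6 kcal/mol and that of the cyclopropyl member by +19.5 kcal/mol: the difference goes from +2.8 kcal/mol to +2.7 kcal/mol, a change of 0.1 kcal/mol.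

The count for this class covers 288 pairs built from 303 reactions: this change of the kind of energy shifts a reaction energy by 18.9 kcal/mol and the difference within a pair by 0.5 kcal/mol, median sizes; in eight pairs out of ten the difference changes by at most 0.9 kcal/mol; a lower member can be named in electronic energy in 200 pairs: in free energy the same member is lower in 175, the other in none, and the call is too close in 25; the pairs counted for the class include this pair.

Looking ahead to the next pair of this class, carry the difference in electronic energy over unchanged; eight times out of ten the difference in free energy lies within 0.9 kcal/mol of that; the lower member stays the lower in 175 of 200 pairs that can be ranked; for a single reaction energy the median shift is 18.9 kcal/mol: at least twice a difference's 0.5 kcal/mol; the 0.9 kcal/mol reflects how the differences scatter, not how accurate the harmonic treatment is.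

In this pair the difference changes by 0.1 kcal/mol, within the rule's 0.9 kcal/mol; and the propyl member keeps the lower reaction energy from electronic energy to free energy.

How often such an estimate holds was counted on some computed cases of the class; for further cases it may hold less often.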